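The acetyl(methyl)amino member: `CC(=O)N(C)[C:5]1=[CH:2][CH:3]=[CH:8][C:7](C)(C)[S:9]1>>CC(=O)N(C)[C:5](/[CH:2]=[CH:3]\[CH:8]=[C:7](C)C)=[S:9]`. The ethoxy member: `CCO[C:5]1=[CH:2][CH:3]=[CH:8][C:7](C)(C)[S:9]1>>CCO[C:5](/[CH:2]=[CH:3]\[CH:8]=[C:7](C)C)=[S:9]`.

The two reactions shown share their class: either one, taken from left to right as drawn, is a six-electron ring opening of a 2H-thiopyran, in which the bond from sulfur to the saturated ring carbon breaks, to an open-chain thiocarbonyl compound with a cis middle double bond.

The single change between the two structures is the group on C5: an acetyl(methyl)amino group in the acetyl(methyl)amino member, an ethoxy group in the ethoxy member. Nitrogen is the atom bonded to C5 in the first of these, oxygen in the second. The rest of this note goes for both members alike. Left-hand side: a six-membered ring of one sulfur and five carbons. Around that ring the atoms run S9, C5, C2, C3, C8, C7 and back to S9, and C7 carries two methyl groups. Right-hand side: an open chain with S9 on C5 at one end and C7 with its methyl groups at the other. Bond by bond, S9-C7 is lost. S9-C5 rises to a double bond. C3-C2 rises to a double bond. C7-C8 rises to a double bond. C2-C5 drops to a single bond. C8-C3 drops to a single bond. On each side the varied group sits directly on C5, an atom whose bonds change: a ring atom on the left-hand side, the thiocarbonyl carbon on the right-hand side.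

Which member has the lower, that is the more negative, reaction energy is said only for differences above 1.0 kcal/mol; only the level changes; the reaction energies stay electronic and in the gas phase; reactants and products keep the structures optimised at B3LYP-D3(BJ)/def2-SVP, at whichever level their energy is computed; either member's reaction energy is a difference between the reactant and the product, each at its lowest located minimum: right-hand side less left-hand side.

At B3LYP/def2-SVP the reaction energy of the acetyl(methyl)amino member is 4.6 kcal/mol and that of the ethoxy member -5.0 kcal/mol, so that the ethoxy member lies 9.6 kcal/mol lower.

Taken at B3LYP-D3(BJ)/def2-SVP, the reaction energy is 8.7 kcal/mol in the acetyl(methyl)amino member's case and -1.3 kcal/mol in the ethoxy member's; the two differ by 10.0 kcal/mol, with the ethoxy member the lower.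

Subtracting the acetyl(methyl)amino member's reaction energy from the ethoxy member's gives the energy of a formal exchange: the ethoxy member's reaction forwards, the acetyl(methyl)amino member's backwards.

From B3LYP/def2-SVP to B3LYP-D3(BJ)/def2-SVP, +4.1 kcal/mol is the shift of the acetyl(methyl)amino member's reaction energy and +3.7 kcal/mol that of the ethoxy member's: the difference goes from -9.6 kcal/mol to -10.0 kcal/mol, a change of 0.4 kcal/mol.

For 263 pairs from 242 reactions of the class, 0.3 kcal/mol is the median size of a difference's change, 3.0 kcal/mol that of a reaction energy's shift; in eight pairs out of ten the change is 1.5 kcal/mol or less; 220 pairs can be ranked at B3LYP/def2-SVP, and at B3LYP-D3(BJ)/def2-SVP the ranking is unchanged in 215, reversed in none and lost, as too close, in 5; that count includes this pair.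

In the case of one more pair from this class, the difference at B3LYP/def2-SVP is kept as the estimate at B3LYP-D3(BJ)/def2-SVP, with 1.5 kcal/mol either way covering eight cases out of ten; in 215 of the 220 ranked pairs the lower member stays the same; single reaction energies are shifted at least twice as much, 3.0 kcal/mol against 0.3 kcal/mol in the median; agreement between the two settings is counted; the accuracy of either level is a separate matter.

Held against that rule, this pair's difference changes by 0.4 kcal/mol, within the rule's 1.5 kcal/mol; the ranking is the same both times: the ethoxy member lies lower at B3LYP/def2-SVP and at B3LYP-D3(BJ)/def2-SVP.

How often such an estimate holds was counted on some computed cases of the class; for further cases it may hold less often.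

The reaction energies are better taken from ωB97M-V/def2-TZVP, which on the same geometries gives +14.3 kcal/mol for the acetyl(methyl)amino member and +5.5 kcal/mol for the ethoxy member. In electronic energy the step for the ethoxy member is therefore uphill, not downhill.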